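Student: How much do two kinds of calculation differ on the barrier of this ring-splitting step, and what do I allow for on a next step of its kind?

Tutor: In the step as drawn, `C[C:8]1(C)[CH2:9][C:1](=O)[CH2:2]1>>C[C:8](C)=[CH2:9].O=[C:1]=[CH2:2]`, two methyl groups sit on C8 and a carbonyl oxygen sits on C1, while C9 and C2 are methylene groups lying next to both of those carbons. Two carbon-carbon bonds break and two carbon-carbon single bonds become double bonds: this step and the other members of its class, steps that start from one molecule, taken from two public data sets and computed anew, share this pattern of bonds. The class takes in which changing bonds share an atom and leaves out all else in a structure; in size the members go up to 10 non-hydrogen atoms. The reactant `C[C:8]1(C)[CH2:9][C:1](=O)[CH2:2]1` is a cyclobutanone, a ring of four carbon atoms in which C8 stands across from C1. The ring comes apart at two opposite bonds: C8-C2 breaks and C9-C1 breaks. The remaining two ring bonds change order: C8-C9 rises to a double bond and C2-C1 rises to a double bond. The reacting atoms C8, C9, C1 and C2 form a ring of four atoms at the saddle point. New are two separate molecules: isobutene `[CH2:9]=[C:8](C)C`, with C8 now bearing a double bond to the methylene end C9, and ketene `[CH2:2]=[C:1]=O`, with C1 now bearing double bonds to both its oxygen and C2. The geometries come from B3LYP-D3(BJ)/def2-SVP; the barriers, electronic energies in the gas phase, count from the minimum at the reactant end of the path. This step's barrier is 43.9 kcal/mol at B3LYP-D3(BJ)/def2-SVP and 50.0 kcal/mol at ωB97M-V/def2-TZVP: it moves by +6.1 kcal/mol. That move has a median of +4.6 kcal/mol in its class (67 steps computed alike) and runs from +2.3 kcal/mol to +6.7 kcal/mol in eight of ten: this step lies inside that span. For a next step of this class computed alike: add the class's median to the barrier at B3LYP-D3(BJ)/def2-SVP and allow for 2.3 kcal/mol: in eight of ten or more of these steps the sum lay that near the barrier at ωB97M-V/def2-TZVP. Left as it stands, this step's 43.9 kcal/mol at B3LYP-D3(BJ)/def2-SVP lies 6.1 kcal/mol from its barrier at ωB97M-V/def2-TZVP; adding the median gives 48.5 kcal/mol and leaves 1.5 kcal/mol: within the allowance. This step is one of the 67 steps counted.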